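`Fc1cccc(/[CH:6]=[CH:9]/[CH2:3][O:5][CH:4]=[CH2:8])c1`

Look at the ring of atoms in which the bonds change: C6, C9, C3, O5, C4 and C8. In `Fc1cccc(/[CH:6]=[CH:9]/[CH2:3][O:5][CH:4]=[CH2:8])c1` these six atoms lie in an open chain, with the fluorophenyl group on C6 and a vinyl ether at the other end. What has to happen to reach `Fc1cccc([C@@H:6]([CH2:8][CH:4]=[O:5])[CH:9]=[CH2:3])c1`? C8-C6 forms, and O5-C3 breaks. Around them the double bonds move over. C4-O5 rises to a double bond and becomes the aldehyde group. C3-C9 rises to a double bond and becomes the new vinyl group. C8-C4 drops to a single bond, and C9-C6 drops to a single bond. At the saddle point the reacting atoms form a ring of six atoms, and its shape in the calculation is a boat.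

How high is the barrier of this step? You need a convention for the energies, and here it is: unless something else is named, an energy here is an electronic energy at B3LYP-D3(BJ)/def2-SVP in the gas phase, and a barrier is counted from the reactant at its lowest located minimum. The optimised structures give a barrier in electronic energy above the reactant at its lowest located minimum at B3LYP-D3(BJ)/def2-SVP in the gas phase that comes to 31.7 kcal/mol. For the two sides of the step they give a reaction energy in electronic energy between the separate, relaxed molecules of the two sides at B3LYP-D3(BJ)/def2-SVP in the gas phase that comes to -12.0 kcal/mol.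

Now keep these structures and ask what other levels make of them. Take away the dispersion term, and what do you get? A single point gives a barrier in electronic energy above the reactant at its lowest located minimum at B3LYP/def2-SVP//B3LYP-D3(BJ)/def2-SVP in the gas phase that comes to 35.6 kcal/mol. Set against the starting value, in electronic energy in the gas phase, the change from B3LYP-D3(BJ)/def2-SVP to B3LYP/def2-SVP//B3LYP-D3(BJ)/def2-SVP raises the barrier, counted from the reactant at its lowest located minimum, by 3.9 kcal/mol.

And with another basis set? You then find a barrier in electronic energy above the reactant at its lowest located minimum at B3LYP-D3(BJ)/def2-TZVP//B3LYP-D3(BJ)/def2-SVP in the gas phase that comes to 29.4 kcal/mol. Here in electronic energy in the gas phase, the change from B3LYP-D3(BJ)/def2-SVP to B3LYP-D3(BJ)/def2-TZVP//B3LYP-D3(BJ)/def2-SVP lowers the barrier, counted from the reactant at its lowest located minimum, by 2.3 kcal/mol.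

Next comes a different family of levels. Its first member yields a barrier in electronic energy above the reactant at its lowest located minimum at M06-2X/6-31G(d)//B3LYP-D3(BJ)/def2-SVP in the gas phase that comes to 40.2 kcal/mol. In this case in electronic energy in the gas phase, the change from B3LYP-D3(BJ)/def2-SVP to M06-2X/6-31G(d)//B3LYP-D3(BJ)/def2-SVP raises the barrier, counted from the reactant at its lowest located minimum, by 8.6 kcal/mol. Its second member yields a barrier in electronic energy above the reactant at its lowest located minimum at M06-2X/def2-TZVP//B3LYP-D3(BJ)/def2-SVP in the gas phase that comes to 40.1 kcal/mol, and in electronic energy in the gas phase, the change from B3LYP-D3(BJ)/def2-SVP to M06-2X/def2-TZVP//B3LYP-D3(BJ)/def2-SVP raises the barrier, counted from the reactant at its lowest located minimum, by 8.4 kcal/mol.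

One level remains. It returns a barrier in electronic energy above the reactant at its lowest located minimum at ωB97X-D/def2-SVP//B3LYP-D3(BJ)/def2-SVP in the gas phase that comes to 39.6 kcal/mol. As for the shift, in electronic energy in the gas phase, the change from B3LYP-D3(BJ)/def2-SVP to ωB97X-D/def2-SVP//B3LYP-D3(BJ)/def2-SVP raises the barrier, counted from the reactant at its lowest located minimum, by 7.9 kcal/mol.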